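I start with what is drawn. The reactant is `[H]/N=C(\O)C[N:5](C)[CH2:3][NH2:4]`. N5 is a tertiary amine nitrogen. It carries a methyl group, a methylene that leads to the carbon bearing the hydroxyl group and the imine nitrogen, and C3. C3 is a methylene carbon between two nitrogens, N5 on one side and the amino nitrogen N4 on the other. H3 sits on C3.

Now the products. One is `[H]/N=C(\O)C[NH:5]C`, where N5 holds the former H3 and C3 is gone from it. The other is `[NH2+:4]=[CH-:3]`, a two-heavy-atom fragment drawn with a negative formal charge on C3 and a positive one on N4. I commit to the bond list. C3-N5 breaks. C3-H3 breaks. N5-H3 forms. H3 moves from C3 to its direct neighbour N5, so at the saddle point C3, N5 and H3 make a three-membered ring. N4 stands outside that ring, attached to C3. The whole step is `[H]/N=C(\O)C[N:5](C)[CH2:3][NH2:4]>>[NH2+:4]=[CH-:3].[H]/N=C(\O)C[NH:5]C`.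

What remains open is energy. How high is the saddle point above the reactant minimum? What does each level give for it? And how much does the reaction cost from end to end?

I fix the convention before any number: the level is B3LYP-D3(BJ)/def2-SVP in the gas phase and the energies are given in electronic energy, unless something else is named; a barrier is counted from the minimum at the reactant end of the path.

The geometries come from that level, the saddle point and the minima on both sides. Every other level is a single point on them. I take the levels by name. Starting with the barriers, on the geometries optimised at B3LYP-D3(BJ)/def2-SVP, the saddle point's and those of the minima on both sides, the barrier in electronic energy above the minimum at the reactant end of the path in the gas phase comes to 62.3 kcal/mol at B3LYP-D3(BJ)/def2-SVP, 61.8 kcal/mol at B3LYP/def2-SVP and 71.4 kcal/mol at M06-2X/def2-TZVP.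

Next, the reaction energies, in the same order. The geometry's own level yields a 47.1 kcal/mol reaction energy in electronic energy between the minima at the two ends of the path at B3LYP-D3(BJ)/def2-SVP in the gas phase. The next level in line returns a 44.7 kcal/mol reaction energy in electronic energy between the minima at the two ends of the path at B3LYP/def2-SVP//B3LYP-D3(BJ)/def2-SVP in the gas phase. The remaining level has a 49.3 kcal/mol reaction energy in electronic energy between the minima at the two ends of the path at M06-2X/def2-TZVP//B3LYP-D3(BJ)/def2-SVP in the gas phase.

Now the shifts of the barrier against the geometry's own level. For the second level, set against B3LYP-D3(BJ)/def2-SVP, B3LYP/def2-SVP//B3LYP-D3(BJ)/def2-SVP moves the barrier, counted from the minimum at the reactant end of the path, by 0.4 kcal/mol, which counts as about the same, both in electronic energy in the gas phase. For the third level, set against B3LYP-D3(BJ)/def2-SVP, M06-2X/def2-TZVP//B3LYP-D3(BJ)/def2-SVP raises the barrier, counted from the minimum at the reactant end of the path, by 9.1 kcal/mol, both in electronic energy in the gas phase.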